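What becomes of the bonds in `[CH2:3]=[S+:2][O-:4].CO/[CH:6]=[CH:9]/C=O>>CO[C@@H:6]1[O:4][S:2][CH2:3][C@H:9]1C=O`, and how far does the barrier of this step depend on the kind of calculation?

Two bonds have to be made, C3-C9 and O4-C6, and each of them joins one molecule to the other. Two drawn double bonds have to give way as well: C3-S2 drops to a single bond, and C9-C6 drops to a single bond. As drawn, from left to right, this step is a 1,3-dipolar cycloaddition of a sulfine (a thiocarbonyl oxide) to an alkene.

Take the two molecules in turn. The sulfine is a chain of three atoms: the methylene carbon C3, the sulfur S2 and the oxygen O4. C3 is doubly bonded to S2, S2 carries the formal positive charge, and O4, singly bonded to S2, carries the formal negative charge. The two ends of that chain, C3 and O4, are the atoms that take up the new bonds.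

In the alkene, C6 bears a methoxy group and one hydrogen, and C9 bears an aldehyde group and one hydrogen. These two groups stand trans across the double bond as drawn. C3 attaches to C9, and O4 attaches to C6.

The product is a five-membered ring of O4, S2, C3, C9 and C6, and it carries no formal charges. C6 now bears the methoxy group and O4, C9 bears the aldehyde group and C3, and both carbons are drawn as stereocentres.

The transition state of this step is endo, with the aldehyde's carbonyl group s-cis to the reacting double bond beside it, and at that saddle point the reacting atoms form a ring of five atoms.

The geometries come from B3LYP-D3(BJ)/def2-SVP; the barriers, electronic energies in the gas phase, count from the separated molecules. At B3LYP-D3(BJ)/def2-SVP this step's barrier is 4.2 kcal/mol, at ωB97M-V/def2-TZVP 15.1 kcal/mol: a move by +10.9 kcal/mol. Of its class 435 steps are computed alike: for them that move has a median of +11.7 kcal/mol, and eight of ten lie between +10.7 kcal/mol and +12.6 kcal/mol: this step lies inside that span. In eight of ten or more of these steps the class's median, added to the barrier at B3LYP-D3(BJ)/def2-SVP, gave the barrier at ωB97M-V/def2-TZVP to within 1.0 kcal/mol: on a next step of the class computed alike allow for that much. On this step itself 4.2 kcal/mol with the median added gives 15.9 kcal/mol, 0.8 kcal/mol from the 15.1 kcal/mol at ωB97M-V/def2-TZVP: within that allowance; without the median added the miss is 10.9 kcal/mol; this step is itself among the 435 steps counted.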